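`CC[C:4]1=[CH:2][CH:7]=[CH:8]C1.O=C[CH:9]=[CH2:6]`

Both reactions start from the same diene, `CC[C:4]1=[CH:2][CH:7]=[CH:8]C1`, a five-membered ring in which C4 carries an ethyl group and C8 is the other diene end. Its partner is a two-carbon alkene with a methylene end, C6, and a substituted end, C9. In one member C9 bears a formyl group, as in `[CH2:6]=[CH:9]C=O`; in the other it bears a nitro group, as in `[CH2:6]=[CH:9][N+](=O)[O-]`. In both, C4-C6 and C8-C9 form, while C2-C7 rises to a double bond and C2-C4, C7-C8 and C6-C9 drop to single bonds. The one change sits directly on an atom that gains a bond.

The forecaster reasoned that the shared diene and the shared regiochemistry would cancel. It reasoned that the comparison would come down to how strongly the group on C9 would activate the alkene. The forecaster judged that the formyl group would lower the acceptor orbital moderately. It thought the nitro group would be a far stronger acceptor that pulls density out of the alkene. The forecaster argued that a stronger acceptor would narrow the frontier gap and give a lower transition state. The forecaster expected the nitro member to have the lower barrier and it guessed a size for the gap between the two barriers.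

The level is ωB97M-V/def2-TZVP//B3LYP-D3(BJ)/def2-SVP in the gas phase and the energies are given in electronic energy, unless something else is named; a barrier is counted from the separated molecules. The blind forecast that the nitro member would have the lower barrier holds: the barrier in electronic energy above the separated molecules at ωB97M-V/def2-TZVP//B3LYP-D3(BJ)/def2-SVP in the gas phase for the formyl member, 12.4 kcal/mol, is higher than that for the nitro member, 9.8 kcal/mol. For the size of the gap, the blind forecast of 4.0 kcal/mol for the gap by which the nitro member would lie below the other, both barriers taken in electronic energy above the separated molecules at ωB97M-V/def2-TZVP//B3LYP-D3(BJ)/def2-SVP in the gas phase, came out 1.4 kcal/mol too large, which counts as a hit. Between the two members, the barrier in electronic energy above the separated molecules at ωB97M-V/def2-TZVP//B3LYP-D3(BJ)/def2-SVP in the gas phase of the formyl member lies 2.6 kcal/mol above that of the nitro member.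

Now the two transition states. That of the formyl member has a ring of six reacting atoms, endo, with the carbonyl group turned s-cis to the reacting C6-C9 double bond; that of the nitro member has a ring of six reacting atoms, endo. The bond orders are of Wiberg's kind, in the IAO basis, at B3LYP-D3(BJ)/def2-SVP. The transition state is early in both members. The bond to ask about is C8-C9, at the carbon that carries the varied group; then comes C4-C6, at the methylene end. For these two bonds, the two members are about the same in the mean share of their change in bond order that the two forming bonds have made, the share of its change in bond order that C4-C6 has made and the share of its change in bond order that C8-C9 has made, all at the transition state. Within the formyl member the two can be ranked: at the transition state of the formyl member, C4-C6 is further along than C8-C9.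

How evenly the two forming bonds change is a separate question. The synchronicity at the transition state of the formyl member, 0.70, is smaller than that at the transition state of the nitro member, 0.80.

The step ends in the bridged products, `CC[C@]12C=C[C@H](C1)[C@@H](C=O)C2` for the formyl member and `CC[C@]12C=C[C@H](C1)[C@@H]([N+](=O)[O-])C2` for the nitro member. Between the two sides of each reaction, the reaction energy in electronic energy between the separate, relaxed molecules of the two sides at ωB97M-V/def2-TZVP//B3LYP-D3(BJ)/def2-SVP in the gas phase for the formyl member, -28.5 kcal/mol, is higher than that for the nitro member, -34.1 kcal/mol.

One further comparison remains for the two barriers. The barrier in electronic energy above the separated molecules at B3LYP-D3(BJ)/def2-SVP in the gas phase for the formyl member, 6.7 kcal/mol, is higher than that for the nitro member, 4.0 kcal/mol.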